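The forecaster saw the two drawn molecules, the product, the list of bonds that change, and the shape given for the transition state; it saw no energy, no length and no bond order. As drawn, partner A is `CO[c:3]1[cH:1][cH:6]o[cH:9]1`, which bears C1, C3, C6 and C9, and partner B is `COC(=O)[CH:2]=[O:7]`, which bears C2 and O7. Partner A is a five-membered ring with one ring oxygen, and C6 and C9 are the two ring carbons joined to that oxygen. C3 carries a methoxy group and C1 lies between C3 and C6. In partner B the aldehyde carbon C2 is joined to an ester group and doubly bonded to O7. The product is a bicycle with an oxygen bridge. In it C6-C2 is a new bond and C9-O7 is a new bond. C6-C1 drops to a single bond and C3-C9 drops to a single bond. C2-O7 drops to a single bond as well, and C1-C3 rises to a double bond that keeps the methoxy group. The reacting atoms form a ring of six at the saddle point, in the exo arrangement, with the ester carbonyl group s-trans to the reacting C2-O7 double bond.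

The forecaster reasoned that the methoxy group would feed electron density into the four-carbon unit of partner A. It reasoned that the ester group would make C2 a good electrophile. From this pairing the forecaster expected both bonds to form in one event but unevenly. The ring carbon C6 should reach for C2 before the oxygen end closes, so the carbon-carbon contact was guessed to be the tighter one. The forecaster thought that O7 would be only weakly attached to C9, and it expected that distance to be the longer of the two. On the energy, the forecaster argued that the cost would come from disturbing the cyclic conjugation of partner A and from bringing two molecules into one. It reasoned that the two substituents would ease the electronic part somewhat. With one bond advanced and the other still long, the forecaster judged that the saddle point should count as central.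

The geometry comes first. The optimised saddle point has a single imaginary frequency of 510i cm-1, and it shows a C6-C2 distance of 1.89 Å at the transition state. For the carbon-carbon contact, the forecast of 2.12 Å for C6-C2 came out 0.23 Å too long. At the oxygen end the same structure has a C9-O7 distance of 1.98 Å. The forecast of 2.50 Å for C9-O7 came out 0.52 Å too long. For scale, the two new bonds end with a C6-C2 distance of 1.58 Å at the product end of the path and a C9-O7 distance of 1.45 Å.

How far the bonding has moved is a separate question from distance. For what follows, bond orders are Wiberg bond orders in the IAO basis and charges are IAO charges, at B3LYP-D3(BJ)/def2-SVP. In these terms the bond order of C6-C2 at the transition state, 0.57, is larger than that of C9-O7, 0.39. Expressed as progress, C6-C2 stands at 61% of its change in bond order at the transition state, and C9-O7 stands at 43% of its change in bond order. Within the ring of partner A the calculation finds a C1-C3 bond order of 1.52, beside a C6-C1 bond order of 1.20 and a C3-C9 bond order of 1.17. The carbonyl of partner B is left with a C2-O7 bond order of 1.34. Charge moves between the molecules too: partner A has given up 0.35 e of charge at the transition state. On O7 the charges are -0.33 e on O7 at the reactant end of the path and -0.47 e on O7 at the transition state. As an average, the two forming bonds have made 52% of their change in bond order on average. Regarding the place of the saddle point between the two ends, the blind forecast that the transition state would be central holds: the saddle point is central.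

The energies remain. Their convention is this: the level is M06-2X/def2-TZVP//B3LYP-D3(BJ)/def2-SVP in the gas phase and the energies are given in free energy (low modes after Grimme, 1 M), unless something else is named; a barrier is counted from the separated molecules. The product side lies at a reaction energy of 8.5 kcal/mol in free energy (low modes after Grimme, 1 M) between the separate, relaxed molecules of the two sides at M06-2X/def2-TZVP//B3LYP-D3(BJ)/def2-SVP in the gas phase. The climb to the saddle point is a barrier in free energy (low modes after Grimme, 1 M) above the separated molecules at M06-2X/def2-TZVP//B3LYP-D3(BJ)/def2-SVP in the gas phase that comes to 31.7 kcal/mol. Against that value, the blind forecast of 27.0 kcal/mol for the barrier in free energy (low modes after Grimme, 1 M) above the separated molecules at M06-2X/def2-TZVP//B3LYP-D3(BJ)/def2-SVP in the gas phase came out 4.7 kcal/mol too low.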